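`[CH:8]#[N+:6][S-:7].CC[C:3](C1CC1)=[O:2]`

We need two new bonds, C8-O2 and S7-C3, in `[CH:8]#[N+:6][S-:7].CC[C:3](C1CC1)=[O:2]>>CC[C@:3]1(C2CC2)[S:7][N:6]=[CH:8][O:2]1`. O2-C3 drops to a single bond, and C8-N6 drops from a triple to a double bond. On the left we have a chain of three atoms, C8, N6 and S7, with a positive charge on N6 and a negative charge on S7, beside a ketone whose C3 carries an ethyl group and a cyclopropyl group. On the right, S7 is bonded to C3 and O2 is bonded to C8. The product `CC[C@@]1(C2CC2)OC=NS1` holds a ring of five atoms. The step drawn here, read from left to right, is a 1,3-dipolar cycloaddition of a nitrile sulfide to a carbonyl group.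

How high is the saddle point on the way there? And when we say "the barrier", which number do we mean, given that one saddle point carries several? Let us write our convention on the board: the level is ωB97M-V/def2-TZVP//B3LYP-D3(BJ)/def2-SVP in the gas phase and the energies are given in electronic energy, unless something else is named; a barrier is counted from the separated molecules. The calculation gives this saddle point a barrier in electronic energy above the separated molecules at ωB97M-V/def2-TZVP//B3LYP-D3(BJ)/def2-SVP in the gas phase that comes to 9.9 kcal/mol.

Now we walk through the kinds of energy, step by step, on the same saddle point. Zero-point energy is the vibrational energy that a molecule keeps even in its lowest quantum state. With it included, we write down a barrier in electronic energy with zero-point energy above the separated molecules at ωB97M-V/def2-TZVP//B3LYP-D3(BJ)/def2-SVP in the gas phase that comes to 11.5 kcal/mol. For the enthalpy we note a barrier in enthalpy above the separated molecules at ωB97M-V/def2-TZVP//B3LYP-D3(BJ)/def2-SVP in the gas phase that comes to 10.7 kcal/mol. Free energy is the next entry on the board, and here we find a barrier in free energy (harmonic, 1 atm) above the separated molecules at ωB97M-V/def2-TZVP//B3LYP-D3(BJ)/def2-SVP in the gas phase that comes to 22.5 kcal/mol. Then we take up the low modes, and the board carries a barrier in free energy (low modes after Grimme, 1 atm) above the separated molecules at ωB97M-V/def2-TZVP//B3LYP-D3(BJ)/def2-SVP in the gas phase that comes to 23.0 kcal/mol. We turn to the standard state and note a barrier in free energy (harmonic, 1 M) above the separated molecules at ωB97M-V/def2-TZVP//B3LYP-D3(BJ)/def2-SVP in the gas phase that comes to 20.6 kcal/mol. Beside it we set a barrier in free energy (low modes after Grimme, 1 M) above the separated molecules at ωB97M-V/def2-TZVP//B3LYP-D3(BJ)/def2-SVP in the gas phase that comes to 21.1 kcal/mol. We can also read this ladder as shifts on the geometries' own level. Going from electronic energy to enthalpy at B3LYP-D3(BJ)/def2-SVP in the gas phase moves the barrier, counted from the separated molecules, by 0.8 kcal/mol, which counts as about the same. Going from electronic energy to free energy (harmonic, 1 M) at B3LYP-D3(BJ)/def2-SVP in the gas phase raises the barrier, counted from the separated molecules, by 10.7 kcal/mol.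

Now we hold the geometries fixed and change only the method for the energy. On the geometries optimised at B3LYP-D3(BJ)/def2-SVP, the saddle point's and those of the minima on both sides, the barrier in electronic energy above the separated molecules in the gas phase comes to 6.9 kcal/mol at B3LYP-D3(BJ)/def2-SVP, 13.8 kcal/mol at B3LYP/6-31G(d), 9.9 kcal/mol at M06-2X/6-31G(d), 12.6 kcal/mol at ωB97X-D/def2-TZVP and 9.9 kcal/mol at ωB97M-V/def2-TZVP. Let us write each change as a shift. In electronic energy in the gas phase, the change from B3LYP-D3(BJ)/def2-SVP to B3LYP/6-31G(d)//B3LYP-D3(BJ)/def2-SVP raises the barrier, counted from the separated molecules, by 6.9 kcal/mol. In electronic energy in the gas phase, the change from B3LYP-D3(BJ)/def2-SVP to M06-2X/6-31G(d)//B3LYP-D3(BJ)/def2-SVP raises the barrier, counted from the separated molecules, by 3.0 kcal/mol. In electronic energy in the gas phase, the change from B3LYP-D3(BJ)/def2-SVP to ωB97X-D/def2-TZVP//B3LYP-D3(BJ)/def2-SVP raises the barrier, counted from the separated molecules, by 5.7 kcal/mol.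

Where does the step lead? The step has a -30.7 kcal/mol reaction energy in electronic energy between the minima at the two ends of the path at ωB97M-V/def2-TZVP//B3LYP-D3(BJ)/def2-SVP in the gas phase. We also note a -23.2 kcal/mol reaction energy in electronic energy between the minima at the two ends of the path at B3LYP-D3(BJ)/def2-SVP in the gas phase.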